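Question: for the step `O=[S:5](C(F)F)C(F)F.O=[N+]([O-])c1cccc([C:6](=[O:2])[O:8][OH:4])c1>>O=[S:5](C(F)F)(C(F)F)=[O:4].O=[N+]([O-])c1cccc([C:6]([OH:2])=[O:8])c1`, what is meant by the barrier, and how many numbers can one saddle point carry?

Answer: S5-O4 forms and H4-O2 forms, while O4-H4 breaks and O4-O8 breaks. O8-C6 rises to a double bond and C6-O2 drops to a single bond. The peroxide oxygen O4 passes to the sulfur S5, and the hydrogen H4 passes to O2, the carbonyl oxygen of the peracid. As drawn, from left to right, this step is an oxidation of a sulfoxide to a sulfone by a peracid. The barrier is computed for the neutral sulfoxide and the neutral peracid in the gas phase, so it gives no rate, and this step alone does not show how a sulfoxide compares with its sulfide.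

Three questions remain open. How high does the saddle point stand above the separated molecules? How far does that height move when the kind of energy changes? And how far does it move with the level of theory and with a continuum medium?

To answer them, the level is ωB97M-V/def2-TZVP//B3LYP-D3(BJ)/def2-SVP in the gas phase, the energies are given in electronic energy and a barrier is counted from the separated molecules, unless something else is named. The step faces a barrier of 24.6 kcal/mol at ωB97M-V/def2-TZVP//B3LYP-D3(BJ)/def2-SVP in the gas phase, in electronic energy, above the separated molecules.

The other kinds of energy now come one at a time. Zero-point energy is the vibrational energy that a molecule retains even in its lowest vibrational state. Including that term, the step shows a barrier of 24.2 kcal/mol at ωB97M-V/def2-TZVP//B3LYP-D3(BJ)/def2-SVP in the gas phase, in electronic energy with zero-point energy, above the separated molecules.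

Enthalpy comes next, with a barrier of 24.3 kcal/mol at ωB97M-V/def2-TZVP//B3LYP-D3(BJ)/def2-SVP in the gas phase, in enthalpy, above the separated molecules.

Harmonic free energy gives the step a barrier of 34.8 kcal/mol at ωB97M-V/def2-TZVP//B3LYP-D3(BJ)/def2-SVP in the gas phase, in free energy (harmonic, 1 atm), above the separated molecules.

The treatment of low modes brings a barrier of 37.6 kcal/mol at ωB97M-V/def2-TZVP//B3LYP-D3(BJ)/def2-SVP in the gas phase, in free energy (low modes after Grimme, 1 atm), above the separated molecules.

The standard state comes last. The harmonic treatment on the molar state gives a barrier of 32.9 kcal/mol at ωB97M-V/def2-TZVP//B3LYP-D3(BJ)/def2-SVP in the gas phase, in free energy (harmonic, 1 M), above the separated molecules. The low-mode treatment on the molar state gives a barrier of 35.7 kcal/mol at ωB97M-V/def2-TZVP//B3LYP-D3(BJ)/def2-SVP in the gas phase, in free energy (low modes after Grimme, 1 M), above the separated molecules.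

The structures now stay fixed and the level of theory changes. Side by side, the barrier in electronic energy above the separated molecules in the gas phase, always with the saddle point and the minima on both sides as optimised at B3LYP-D3(BJ)/def2-SVP, comes to 10.8 kcal/mol at B3LYP-D3(BJ)/def2-SVP, 27.3 kcal/mol at M06-2X/6-311+G(d,p), 28.2 kcal/mol at M06-2X/def2-TZVP, 23.1 kcal/mol at ωB97X-D/6-311+G(d,p) and 24.6 kcal/mol at ωB97M-V/def2-TZVP.

Continuum media come at the end, with the same model for two solvents. For the first solvent, going from the gas phase to the SMD (solvation model based on density) continuum model of acetonitrile at B3LYP-D3(BJ)/def2-SVP, in electronic energy, raises the barrier, counted from the separated molecules, by 1.3 kcal/mol. For the second, going from the gas phase to the SMD (solvation model based on density) continuum model of toluene at B3LYP-D3(BJ)/def2-SVP, in electronic energy, raises the barrier, counted from the separated molecules, by 1.1 kcal/mol.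

Where does the step lead? The path shows a reaction energy of -56.3 kcal/mol at B3LYP-D3(BJ)/def2-SVP in the gas phase, in electronic energy, between the minima at the two ends of the path. The step has a reaction energy of -70.7 kcal/mol at ωB97M-V/def2-TZVP//B3LYP-D3(BJ)/def2-SVP in the gas phase, in electronic energy, between the minima at the two ends of the path.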